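Which groups sit on and next to the reacting atoms of this step, `C[C@@:2]1(C(=O)C(F)(F)F)[CH2:8][C:5](=O)[O:1]1>>C[C:2](C(=O)C(F)(F)F)=[O:1].O=[C:5]=[CH2:8]`?

The step drawn here, read from left to right, is a [2+2] cycloreversion of a beta-lactone to a ketene and a carbonyl compound.

The beta-lactone on the left has a four-membered ring of O1, C2, C8 and C5. C2 carries a methyl group and a carbonyl group that bears a trifluoromethyl group, and it is a stereocentre as drawn. C8 is a methylene group. C5 is the lactone's carbonyl carbon, and its doubly bonded oxygen is no ring member.

Which bonds change between these atoms? C8-C2 breaks and O1-C5 breaks. C2-O1 rises to a double bond, and C8-C5 rises to a double bond.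

What stands on the right? One product is `C[C:2](=[O:1])C(=O)C(F)(F)F`, a diketone in which O1 is the carbonyl oxygen on C2. C2 has three neighbours there and is no stereocentre. The other product is ketene, `[CH2:8]=[C:5]=O`, with C5 between its oxygen and the methylene end C8.

The geometries are those optimised in the gas phase, and a solvent model enters by single-point energies on them; every barrier here is an electronic energy at B3LYP-D3(BJ)/def2-SVP; as its zero a barrier has the reactant at its lowest located minimum.

For this step the calculation gives a barrier of 54.6 kcal/mol in a conductor-like polarizable continuum model of acetonitrile and of 55.2 kcal/mol in the SMD (solvation model based on density) continuum model of acetonitrile; the shift with the change of model is +0.6 kcal/mol.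

Looking at all 167 counted steps of this class, the median shift of the barrier is +0.5 kcal/mol; eight of ten lie between +0.3 kcal/mol and +0.8 kcal/mol; this step is one of the counted; it lies within that span.

Should a further step of the class come up, the estimate of the barrier in the SMD model of acetonitrile is the value in the conductor-like model of acetonitrile plus 0.5 kcal/mol, plus or minus 0.3 kcal/mol (so far does the span reach from its median); the margin takes up the spread of the shift: how near a continuum model comes to a real solvent is another matter; more than half of the median shift is margin here (0.3 kcal/mol of 0.5 kcal/mol): the direction carries to a further step, the size much less so.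

On the present step 54.6 kcal/mol plus 0.5 kcal/mol comes out at 55.1 kcal/mol, and the calculation in the SMD model of acetonitrile has 55.2 kcal/mol, so that 0.1 kcal/mol lies between the two, inside the margin; with nothing added the gap would be 0.6 kcal/mol.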